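`C[C:4]1=[CH:1][C:5](=O)[C@:3]1(C)Oc1ccccc1`

In the reactant the saturated ring carbon C3 carries a methyl group and a phenoxy group. Its neighbour C4 carries another methyl group and is doubly bonded to C1, which bears one hydrogen. C1 is joined to the carbonyl carbon C5, and C5 is bonded to C3. The ring has four atoms, all of them carbon. Written with labels on the reacting atoms, the step is `C[C:4]1=[CH:1][C:5](=O)[C@:3]1(C)Oc1ccccc1>>C/[C:4]([CH:1]=[C:5]=O)=[C:3](\C)Oc1ccccc1`. The step drawn here, read from left to right, is an electrocyclic ring opening of a cyclobutenone to a vinylketene. Reading across the arrow, C5-C3 breaks. C5-C1 rises to a double bond while C5 keeps its double bond to oxygen. C4-C3 rises to a double bond, and C1-C4 drops to a single bond. C3 keeps both its methyl group and its phenoxy group.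

The saddle point and the minima on both sides were optimised at B3LYP-D3(BJ)/def2-SVP, and each other level here is a single point on those geometries. How high does the saddle point lie at each level? And how far apart do the levels place it? Unless something else is named, an energy here is an electronic energy at B3LYP-D3(BJ)/def2-SVP in the gas phase, and a barrier is counted from the reactant at its lowest located minimum. The geometry's own level gives the step a barrier of 36.0 kcal/mol in electronic energy above the reactant at its lowest located minimum at B3LYP-D3(BJ)/def2-SVP in the gas phase. The first single point gives a barrier of 38.4 kcal/mol in electronic energy above the reactant at its lowest located minimum at M06-2X/6-311+G(d,p)//B3LYP-D3(BJ)/def2-SVP in the gas phase. The second gives a barrier of 36.9 kcal/mol in electronic energy above the reactant at its lowest located minimum at PBE0-D3(BJ)/def2-TZVP//B3LYP-D3(BJ)/def2-SVP in the gas phase. The third gives a barrier of 39.2 kcal/mol in electronic energy above the reactant at its lowest located minimum at ωB97M-V/def2-TZVP//B3LYP-D3(BJ)/def2-SVP in the gas phase.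

Now the two sides of the step. The geometry's own level yields a -3.9 kcal/mol reaction energy in electronic energy between the separate, relaxed molecules of the two sides at B3LYP-D3(BJ)/def2-SVP in the gas phase. The first single point yields a -2.8 kcal/mol reaction energy in electronic energy between the separate, relaxed molecules of the two sides at M06-2X/6-311+G(d,p)//B3LYP-D3(BJ)/def2-SVP in the gas phase. The second yields a -1.0 kcal/mol reaction energy in electronic energy between the separate, relaxed molecules of the two sides at PBE0-D3(BJ)/def2-TZVP//B3LYP-D3(BJ)/def2-SVP in the gas phase. The third yields a -1.2 kcal/mol reaction energy in electronic energy between the separate, relaxed molecules of the two sides at ωB97M-V/def2-TZVP//B3LYP-D3(BJ)/def2-SVP in the gas phase.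

How large is the shift in the barrier from the geometry's own level to each single point, taken in the same order? In electronic energy in the gas phase, the change from B3LYP-D3(BJ)/def2-SVP to M06-2X/6-311+G(d,p)//B3LYP-D3(BJ)/def2-SVP raises the barrier, counted from the reactant at its lowest located minimum, by 2.4 kcal/mol. For the second single point, in electronic energy in the gas phase, the change from B3LYP-D3(BJ)/def2-SVP to PBE0-D3(BJ)/def2-TZVP//B3LYP-D3(BJ)/def2-SVP moves the barrier, counted from the reactant at its lowest located minimum, by 0.9 kcal/mol, which counts as about the same. For the third, in electronic energy in the gas phase, the change from B3LYP-D3(BJ)/def2-SVP to ωB97M-V/def2-TZVP//B3LYP-D3(BJ)/def2-SVP raises the barrier, counted from the reactant at its lowest located minimum, by 3.2 kcal/mol.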